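Which bonds change in this step, what does each reacting atom carry, and what does its barrier say for a next step of the same class?

The groups on and next to the reacting atoms stand in the drawing: `C/[N:9]=[C:5](\C(F)(F)F)[O:8][c:2]1ccc(-c2ccco2)cc1>>C[N:9]([C:5](C(F)(F)F)=[O:8])[c:2]1ccc(-c2ccco2)cc1`. The step drawn here, read from left to right, is a Chapman rearrangement.

The reactant is an aryl imidate with no formal charge. C5 is the central carbon of the imidate: it is double-bonded to N9, single-bonded to O8, and its third substituent is a trifluoromethyl group. N9 carries a methyl group and no hydrogen. O8 is the bridge between C5 and C2, and C2 is a carbon of a six-membered benzene ring. The two ring carbons beside C2 each bear hydrogen and no other group. Across the benzene ring from C2 stands a five-membered furan ring, joined through the carbon next to its oxygen.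

Four bonds change among these four labelled atoms. C2-N9 forms and C2-O8 breaks, so the aryl ring passes from O8 to N9. O8-C5 rises to a double bond, and C5-N9 drops to a single bond. The methyl group stays on N9, the trifluoromethyl group stays on C5, and the bond between the benzene and furan rings is untouched.

The product is a tertiary amide: the new bond gives N9 the aryl ring beside its methyl group and C5, and C5 now bears O8 as a carbonyl oxygen.

On geometries from B3LYP-D3(BJ)/def2-SVP throughout: electronic energies in the gas phase, with barriers from the reactant at its lowest located minimum. This step's barrier reads 47.6 kcal/mol at M06-2X/def2-TZVP and 43.6 kcal/mol at ωB97M-V/def2-TZVP, a move by -4.0 kcal/mol. Over 102 steps of the class, computed alike, that change has a median of -3.0 kcal/mol; its middle eight tenths run from -3.7 kcal/mol to -2.7 kcal/mol: this step lies under the lower end of that span. In eight of ten or more of these steps the class's median, added to the barrier at M06-2X/def2-TZVP, gave the barrier at ωB97M-V/def2-TZVP to within 0.7 kcal/mol: on a next step of the class computed alike allow for that much. This step's own sum, 44.6 kcal/mol, misses its barrier at ωB97M-V/def2-TZVP by 1.0 kcal/mol: more than the allowance.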